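`N[C:5]1([OH:2])C[CH:3]1O.C[CH:9]=[O:4]`

On C5 of a three-membered ring sit an amino group and a hydroxyl group, on its ring neighbour C3 a further hydroxyl group and one hydrogen, and the aldehyde carbon C9 of acetaldehyde carries a methyl group and one hydrogen: `N[C:5]1([OH:2])C[CH:3]1O.C[CH:9]=[O:4]>>C[CH:9]([OH:4])[CH:3](O)C[C:5](N)=[O:2]`. A class here gathers steps in which the same bonds change; in this step a carbon-carbon bond forms, a hydrogen-oxygen bond forms, a carbon-carbon bond breaks, a hydrogen-oxygen bond breaks, a carbon-oxygen single bond becomes a double bond and a carbon-oxygen double bond becomes a single bond; its fellow members are steps that start from two molecules, from a public data set, recomputed here. For the class it counts which bonds change and which of them share an atom, nothing else in the molecules; no member has more than 10 non-hydrogen atoms.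

The cyclopropane has three ring carbons: C5, C3 and a methylene carbon joined to both of them. The hydroxyl group on C5 is O2-H2, and that hydrogen is the one that takes part. Acetaldehyde brings the double bond C9-O4. Neither molecule carries a drawn charge. The ring bond C3-C5 breaks, and C3 is joined to the aldehyde carbon as the new bond C3-C9 forms. O2-H2 breaks, and H2 passes from O2 to O4, where O4-H2 forms. C5-O2 rises to a double bond, and C9-O4 drops to a single bond. At the saddle point the reacting atoms C3, C9, O4, H2, O2 and C5 form a ring of six atoms. The product is an open-chain amide with C5 as its amide carbon: C9 now bears the new hydroxyl group O4-H2, and C3 links C9 to the methylene carbon.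

Electronic energies in the gas phase, barriers from the separated molecules; both levels on geometries from B3LYP-D3(BJ)/def2-SVP. Between B3LYP/def2-SVP and B3LYP-D3(BJ)/def2-SVP this step's barrier moves by -6.9 kcal/mol: from 18.7 kcal/mol to 11.8 kcal/mol. The 119 steps of its class computed alike show -6.4 kcal/mol in the median for that change, eight of ten between -8.1 kcal/mol and -5.0 kcal/mol: this step lies inside that span. For a next step computed alike expect the barrier at B3LYP-D3(BJ)/def2-SVP within 1.7 kcal/mol of its barrier at B3LYP/def2-SVP plus the class's median: in the class itself that held for eight of ten or more of the steps. If nothing is added, this step's barrier at B3LYP/def2-SVP is 6.9 kcal/mol off the one at B3LYP-D3(BJ)/def2-SVP; the class's median added gives a sum of 12.3 kcal/mol, 0.5 kcal/mol away: within the allowance. This step belongs to the 119 steps counted.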